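In `C[N:9]([C:6](c1ccncc1)=[O:2])[SiH:5](C)C>>C/[N:9]=[C:6](\c1ccncc1)[O:2][SiH:5](C)C` one bond has to be made and one broken: Si5-O2 forms and Si5-N9 breaks. Two other bonds change their order in the same step: N9-C6 rises to a double bond and C6-O2 drops to a single bond.

Where does the silicon start and where does it end? On the left, Si5 stands on N9, and N9 also carries a methyl group and the carbonyl carbon C6. On the right, Si5 stands on O2, while N9 keeps its methyl group and its link to C6. So Si5 changes partner along one chain of three atoms, N9, C6 and O2. Nothing joins or leaves: reactant and product are isomers, and neither carries a formal charge.

What happens to the neighbours of each reacting atom? N9 has three neighbours on the left and two on the right. O2 has one neighbour on the left and two on the right. Si5 has four neighbours on both sides, and three of them stay: two methyl groups and a hydrogen.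

What stays out of the change? The pyridine ring has six members, one of them a nitrogen. That ring nitrogen plays no part in the drawn change, and the ring is joined to C6 through the carbon across from it.

What kind of compound becomes what? The left side is an amide with silicon on its nitrogen, and the right side is an imidate with silicon on its oxygen.

How high is the saddle point that separates these two structures?

Energies are electronic, at B3LYP-D3(BJ)/def2-SVP; the barrier is counted from the minimum at the reactant end of the path; each number in a solvent rests on single points at the gas-phase geometries and is set against the gas phase; 0.5 kcal/mol or less counts as about the same.

In the calculation, the transfer of Si5 from N9 to O2 has a barrier of 14.9 kcal/mol in the gas phase.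

In acetonitrile the conductor-like model raises the barrier by 1.0 kcal/mol and SMD raises it by 0.5 kcal/mol: the second counts as about the same as in the gas phase.

In toluene the conductor-like model raises the barrier by 0.6 kcal/mol and SMD raises it by 0.3 kcal/mol: the second counts as about the same as in the gas phase.

In the conductor-like model the barrier comes out about the same in acetonitrile and in toluene: 0.4 kcal/mol apart.

By charge is meant the IAO charge.

The labelled atoms are, as drawn, the silicon Si5, the nitrogen N9, the carbonyl carbon C6 and the oxygen O2: at them Si5-O2 forms, Si5-N9 breaks, N9-C6 rises to a double bond and C6-O2 drops to a single bond.

The labelled atoms bear about as much charge, whatever its sign, at the transition state as at the reactant end of the path.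

Take 100 steps computed alike whose labelled atoms bear about as much charge, signs aside, at the transition state: acetonitrile in the conductor-like model lowers the barrier in 51 of them, leaves it about the same in 33 and raises it in 16; this step is among the 16 with the higher barrier; in SMD acetonitrile leaves this step's barrier about the same.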